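`CS[c:2]1o[cH:8][cH:4][cH:9]1.c1csc([CH:5]=[O:6])c1>>CS[C@@:2]12O[C@@H:8]([CH:4]=[CH:9]1)[O:6][C@@H:5]2c1cccs1`

`CO[c:2]1o[cH:8][cH:4][cH:9]1.c1csc([CH:5]=[O:6])c1>>CO[C@@:2]12O[C@@H:8]([CH:4]=[CH:9]1)[O:6][C@@H:5]2c1cccs1`

Each of the two reactions drawn here, read from left to right, is a hetero-Diels-Alder reaction of a diene with a heterodienophile.

The single change between the two: the atom joining the methyl to C2 is sulfur in the methylthio member and oxygen in the methoxy member. The rest of the drawing is identical in the two reactions. The diene partner is a furan, a five-membered ring of one oxygen and four carbons. C2 and C8 are the two ring carbons bonded to that oxygen, and the diene runs C2, C9, C4, C8. The other partner is a thiophene ring carrying an aldehyde, with C5 as the aldehyde carbon and O6 as its oxygen. Two bonds form: C2-C5 and C8-O6. No bond is drawn as breaking outright. C2-C9, C4-C8 and C5-O6 each drop to a single bond, and C9-C4 rises to a double bond. The varied group sits directly on C2, an atom that gains a bond, and stays attached there in the product. Each product is a bridged bicycle with C2 and C8 as bridgeheads. Three bridges link them: the former furan oxygen, C9-C4, and C5-O6. C5 keeps the thiophene ring.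

The zero of both barriers is the separated molecules; the kind of energy and the medium stay the same throughout: electronic energy, in the gas phase; no structure is optimised anew for either level: the geometries are those of B3LYP-D3(BJ)/def2-SVP; at 1.0 kcal/mol or less a gap counts as too close to call.

At B3LYP/def2-SVP, the methylthio member has a barrier of 36.5 kcal/mol and the methoxy member one of 35.3 kcal/mol; the methoxy member's is the lower by 1.2 kcal/mol.

For the methylthio member the barrier at B3LYP-D3(BJ)/def2-SVP is 25.0 kcal/mol, for the methoxy member it is 25.8 kcal/mol: 0.8 kcal/mol apart, and so too close to call.

Going from B3LYP/def2-SVP to B3LYP-D3(BJ)/def2-SVP, the barrier of the methylthio member moves by -11.5 kcal/mol, that of the methoxy member by -9.5 kcal/mol: the gap (the methoxy member's barrier less the methylthio member's) goes from -1.2 kcal/mol to +0.8 kcal/mol and so moves by 2.0 kcal/mol.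

Taking the counted pairs of the class together, 509 pairs of 516 reactions, a gap moves by 0.3 kcal/mol in the median where a barrier moves by 7.2 kcal/mol (sizes alone), and by 0.8 kcal/mol or less in eight pairs of ten; of the 349 pairs whose gap is called at B3LYP/def2-SVP, the order is kept at B3LYP-D3(BJ)/def2-SVP by 322, turned round by 2 and too close to call for 25; the count holds this pair too.

Turning to a further pair of the class, the estimate of the gap at B3LYP-D3(BJ)/def2-SVP is the gap at B3LYP/def2-SVP, to within 0.8 kcal/mol in eight cases of ten; the barriers themselves move at least twice as far: 7.2 kcal/mol in the median against 0.3 kcal/mol; what is counted is how the change of level carries through a pair, not the error of either level.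

The gap of this pair moves by 2.0 kcal/mol, which lies beyond the 0.8 kcal/mol of eight in ten; the methoxy member has the lower barrier at B3LYP/def2-SVP; at B3LYP-D3(BJ)/def2-SVP the two are too close to call.

How often such an estimate holds was counted on some computed cases of the class; for further cases it may hold less often.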